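The reaction of the nitro member is drawn as `O=[N+]([O-])/[CH:4]=[CH:7]/[CH:2]=[CH2:3].CN(C)C(=O)C[CH:1]=[O:8]>>CN(C)C(=O)C[C@H:1]1[CH2:3][CH:2]=[CH:7][C@@H:4]([N+](=O)[O-])[O:8]1`; the hydrogen member has `[CH2:3]=[CH:2][CH:7]=[CH2:4]` as its diene in place of `[CH2:3]=[CH:2]/[CH:7]=[CH:4]/[N+](=O)[O-]`, with the same aldehyde `CN(C)C(=O)C[CH:1]=[O:8]`. In both, the dimethylamide group sits one methylene away from C1, and C3 is an unsubstituted methylene end. Two bonds form, C3-C1 and C4-O8, and a six-membered ring closes around O8. The one change sits on C4, an atom that gains a bond: the nitro member carries the nitro group there, and the hydrogen member carries hydrogen.

The forecaster reasoned that the nitro group would pull density out of the whole conjugated system. C3 should then be poorer at attacking the carbonyl carbon C1. The forecaster argued that C4 would prefer to carry negative charge and would be an unwelcoming site for the oxygen lone pair of O8. Both forming bonds should then be mismatched in polarity. The forecaster expected the hydrogen member to have the lower barrier, and it guessed the size of the gap.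

Energies are given in electronic energy at ωB97M-V/def2-TZVP//B3LYP-D3(BJ)/def2-SVP in the gas phase and a barrier is counted from the separated molecules, unless something else is named. The blind forecast that the hydrogen member would have the lower barrier does not hold: the barrier in electronic energy above the separated molecules at ωB97M-V/def2-TZVP//B3LYP-D3(BJ)/def2-SVP in the gas phase for the nitro member, 23.3 kcal/mol, is lower than that for the hydrogen member, 25.0 kcal/mol. For the size of the gap, the blind forecast of 4.0 kcal/mol for the gap by which the hydrogen member would lie below the other, both barriers taken in electronic energy above the separated molecules at ωB97M-V/def2-TZVP//B3LYP-D3(BJ)/def2-SVP in the gas phase, came out 5.7 kcal/mol too large. In the calculation, the barrier in electronic energy above the separated molecules at ωB97M-V/def2-TZVP//B3LYP-D3(BJ)/def2-SVP in the gas phase of the nitro member lies 1.7 kcal/mol below that of the hydrogen member.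

The charges are IAO charges and the bond orders are of Wiberg's kind, in the IAO basis, at B3LYP-D3(BJ)/def2-SVP. Each transition state is endo, and its reacting atoms form a ring of six atoms. The nitro group stands on C4. The bond to ask about is C4-O8, set against C3-C1. At the transition state of the nitro member, C4-O8 is less advanced than C3-C1. At C4 itself, the charge on C4 at the transition state of the nitro member, 0.03 e, is more positive than that at the transition state of the hydrogen member, -0.13 e. Across the two forming bonds, the synchronicity at the transition state of the nitro member, 0.76, is smaller than that at the transition state of the hydrogen member, 0.84. The two members are about the same in the mean share of their change in bond order that the two forming bonds have made, the charge on C3, the charge on C1 and the charge on O8, all at the transition state. On the position along the path, the transition state is central in both members. At the end of the step, with the ring closed, the reaction energy in electronic energy between the separate, relaxed molecules of the two sides at ωB97M-V/def2-TZVP//B3LYP-D3(BJ)/def2-SVP in the gas phase for the hydrogen member, -28.2 kcal/mol, is higher than that for the nitro member, -31.6 kcal/mol. Finally, the barrier in electronic energy above the separated molecules at B3LYP-D3(BJ)/def2-SVP in the gas phase for the nitro member, 16.3 kcal/mol, is lower than that for the hydrogen member, 19.7 kcal/mol.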